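Student: How close can somebody come to this transition state with only the drawn structures to go on?

Start with what the forecaster could see. It had the two reactants and the product as drawn, the list of bonds that change, and the name of the method. It saw nothing that the method gives back. The reactants need names: partner A is `C/[CH:8]=[CH:2]\C`, which bears C2 and C8, and partner B is `N=[C:1]=[C:4]=N`, which bears C1 and C4. The whole step is `C/[CH:8]=[CH:2]\C.N=[C:1]=[C:4]=N>>[H]/N=[C:1]1/[C:4](=N/[H])[CH:8](C)[CH:2]1C`. Read off the drawing, C2-C1 forms and C8-C4 forms, and these two new bonds close a ring of four carbon atoms. C2-C8 drops to a single bond. C1-C4 drops to a single bond as well, and each of its two carbon atoms keeps a double bond to a nitrogen atom outside the ring. The two methyl groups stay where they were, one on C2 and one on C8.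

From there the forecaster reasoned toward the look of the saddle point. It reasoned that a ring of four closed by two plain alkenes face to face would be forbidden by symmetry. The forecaster argued that a cumulene could escape this by using its second, perpendicular pi bond and bending toward one end of the alkene. It therefore expected the two new bonds to be unequal at the saddle point, with C2-C1 the short contact and C8-C4 the long one. On the energy, the forecaster thought that two neutral closed-shell molecules on such a rescued route should have to pay dearly. The forecaster judged that the methyl groups would bring no net change in rate. On the position, the forecaster held that one advanced bond and one hardly started bond should make a central transition state.

Now the calculation, beginning with geometry. The saddle point it finds has 1.94 Å for C2-C1 and 2.52 Å for C8-C4 at the transition state. In the finished ring the calculation gives C2-C1 measuring 1.54 Å at the product end of the path and C8-C4 measuring 1.54 Å.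

How far along are the bonds in electronic terms? One definition is needed here: by bond order is meant the Wiberg bond order in the IAO basis, by charge the IAO charge, at B3LYP-D3(BJ)/def2-SVP. With that settled, the bond order of C2-C1 at the transition state, 0.46, is larger than that of C8-C4, 0.20. Set against the product, C2-C1 has covered 47% of the way to its product bond order at the transition state, while C8-C4 has covered 20% of the way to its product bond order. For the pair as a whole, the two forming bonds have made 34% of their change in bond order on average. The two bonds that give up pi character appear in the calculation as C2-C8 with a bond order of 1.37 and C1-C4 with a bond order of 1.45. As for the course of the path, along the path the bonds change in one stage.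

Then the height. A word on the convention comes before it: what follows is electronic energy at ωB97M-V/def2-TZVP on geometries from B3LYP-D3(BJ)/def2-SVP in the gas phase wherever nothing else is named, with each barrier counted from the separated molecules. The calculation gives a 12.3 kcal/mol barrier in electronic energy above the separated molecules at ωB97M-V/def2-TZVP//B3LYP-D3(BJ)/def2-SVP in the gas phase.

That leaves the guesses, item by item. On the height: the blind forecast of 30.0 kcal/mol for the barrier in electronic energy above the separated molecules at ωB97M-V/def2-TZVP//B3LYP-D3(BJ)/def2-SVP in the gas phase came out 17.7 kcal/mol too high. On the short contact: the blind forecast of 2.10 Å for C2-C1 at the transition state came out 0.16 Å too long. On the long contact: the forecast of 2.50 Å for C8-C4 came out 0.02 Å too short, which counts as a hit. On where the saddle point lies along the path: the blind forecast that the transition state would be central does not hold: this is an early transition state.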